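For the bonds that have to be made and broken, labelled atom by atom, start from `C[C:2](C)=[CH:8][CH:3]=[O:1]>>C[C:2]1(C)[O:1][CH:3]=[CH:8]1`. A class here gathers steps in which the same bonds change; in this step a carbon-oxygen bond forms, a carbon-carbon single bond becomes a double bond, a carbon-carbon double bond becomes a single bond and a carbon-oxygen double bond becomes a single bond; its fellow members are steps that start from one molecule, from a public data set, recomputed here. Of a structure only the changing bonds, and which of them have an atom in common, decide on membership; 8 non-hydrogen atoms is the largest member's size.

The structure on the left is an unsaturated aldehyde of five carbons: the carbon-carbon double bond C2-C8 stands directly next to the carbonyl group C3-O1, and the single bond C3-C8 joins the two. The reacting atoms make a chain that runs C2, C8, C3, O1. C2, at one end of that chain, carries two methyl groups and no hydrogen. C8 carries one hydrogen, and C3, the aldehyde carbon, carries one hydrogen as well. O1, at the other end, is the carbonyl oxygen, bonded to C3 alone. Four bonds change, and just one of them is new: C2-O1 forms, joining the two ends of the chain. C2-C8 drops to a single bond, C3-O1 drops to a single bond, and C3-C8 rises to a double bond. At the saddle point the reacting atoms form a ring of four atoms. The product is a cyclic ether, and what is new in it is the ring of O1, C2, C8 and C3, closed by C2-O1: O1 now bears C2 and C3, C2 is a saturated carbon with its two methyl groups, and the double bond of the ring lies at C3-C8.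

Measured from the minimum at the reactant end of the path, the two barriers share one level, B3LYP-D3(BJ)/def2-SVP in the gas phase, which also gave geometries and harmonic frequencies; in this class one molecule passes through the saddle point. Zero-point energy is what a molecule's vibrations keep at absolute zero; a barrier takes in its change from starting point to saddle point. -1.3 kcal/mol: that is the correction of this step, whose barrier is 51.6 kcal/mol in electronic energy and 50.3 kcal/mol with zero-point energy. 108 steps counted for the class: a median correction of -0.9 kcal/mol, four in five between -1.6 kcal/mol and -0.3 kcal/mol; this step's correction lies inside that range. Taking 0.9 kcal/mol off the electronic barrier of each of these steps gave the one with zero-point energy to within 0.7 kcal/mol in at least four cases in five: the margin to keep. On this step the rule predicts 50.7 kcal/mol, the calculation finds 50.3 kcal/mol, 0.4 kcal/mol away, inside the margin.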